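`Clc1cccc([C:8]#[N+:6][O-:2])c1.CO[C:1]#[CH:3]>>CO[c:1]1[o:2][n:6][c:8](-c2cccc(Cl)c2)[cH:3]1`

`Clc1cccc([C:8]#[N+:6][O-:2])c1.C[C:1]#[CH:3]>>C[c:1]1[o:2][n:6][c:8](-c2cccc(Cl)c2)[cH:3]1`

As drawn, from left to right, either reaction is a 1,3-dipolar cycloaddition of a nitrile oxide to an alkyne.

The single change between the two structures is the group on C1 of the alkyne: a methoxy group, bound through its oxygen atom, in the methoxy member, and a methyl group in the methyl member. C1 is itself a reacting atom, one that gains a bond, and the changed group sits directly on it. The other partner is identical in both members: a nitrile oxide whose carbon C8 carries a phenyl ring with a chlorine atom meta to C8. Its chain C8-N6-O2 is drawn with a triple bond C8-N6, a formal positive charge on N6 and a formal negative charge on O2. In each alkyne, C3 is the terminal carbon and carries a hydrogen atom, and C3-C1 is the triple bond. In both members two bonds form: C8-C3 joins the nitrile oxide carbon to the terminal alkyne carbon, and O2-C1 joins the oxygen atom to the substituted alkyne carbon. No bond breaks. The atoms O2, N6, C8, C3 and C1 close into a five-membered ring, an isoxazole, in which C8-N6 and C3-C1 are ring bonds. Each product carries the chlorophenyl ring on C8 and a hydrogen atom on C3; C1, bonded to O2, carries the methoxy group in the methoxy member's product and the methyl group in the methyl member's product.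

No lower barrier is named where the two lie within 1.0 kcal/mol; both kinds of energy are computed on one set of geometries, optimised at B3LYP-D3(BJ)/def2-SVP, with the harmonic frequencies from there; all barriers here come from one level, B3LYP-D3(BJ)/def2-SVP, in the gas phase; either member's barrier starts from the separated molecules; for the free energies every molecule counts as an ideal gas at 1 atm and 298.15 K; at the saddle point the two molecules move as one: of two molecules' translation and rotation only one molecule's is left, and the free energy counts that loss where the electronic energy does not.

The methoxy member's barrier stands at 7.9 kcal/mol and the methyl member's at 10.4 kcal/mol in electronic energy: the two lie 2.5 kcal/mol apart, and the methoxy member has the lower barrier.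

In free energy one finds a barrier of 19.8 kcal/mol for the methoxy member and of 21.9 kcal/mol for the methyl member: the methoxy member has the lower barrier, by 2.1 kcal/mol.

The barriers move by +11.9 kcal/mol for the methoxy member and by +11.5 kcal/mol for the methyl member between electronic energy and free energy; the methyl member's barrier less the methoxy member's makes a gap of +2.5 kcal/mol before the change and of +2.1 kcal/mol after, a move of 0.4 kcal/mol.

Over 244 counted pairs, made of 171 reactions of this class, a gap moves by 0.6 kcal/mol in the median where a barrier moves by 12.2 kcal/mol (sizes alone), and by 1.3 kcal/mol or less in eight pairs of ten; where the gap is called in electronic energy, in 130 pairs, the order holds in free energy in 106, turns in 1 and is too close to call in 23; the class's count takes in this pair too.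

With a further pair of the class in view, the gap in free energy is usually found within 1.3 kcal/mol of the gap in electronic energy; against a gap's 0.6 kcal/mol, a barrier's own median move is 12.2 kcal/mol: twice as much or more; what is counted is what the change of the kind of energy does to a pair's gap, not the error of the harmonic treatment.

With 0.4 kcal/mol, the move of this pair's gap lies within the allowance of 1.3 kcal/mol; the methoxy member has the lower barrier in electronic energy and in free energy alike: the order holds.

How often such an estimate holds was counted on some computed cases of the class; for further cases it may hold less often.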